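The bonds to be made and broken are named by the atom labels of the reaction `C/[C:9](=[C:5](\N)O)[CH2:3][CH:2]=O>>C[C:9]1([CH:2]=O)[C:5](N)(O)[CH2:3]1`. In this step two carbon-carbon bonds form, a carbon-carbon bond breaks and a carbon-carbon double bond becomes a single bond; the steps of its class, steps that start from one molecule, taken from a public data set and computed anew, all share this pattern of bonds between the same elements. In the steps of one class the same bonds change and the same ones share an atom; the members have at most 10 non-hydrogen atoms. The reactant is a single open-chain molecule whose carbon backbone runs through C5, C9, C3 and C2, and it holds no ring. C5 carries an amino group and a hydroxyl group and is joined to C9 by a double bond. C9 carries a methyl group and is also bonded to C3, a methylene carbon with two hydrogens. C3 is bonded to C2, the carbon of an aldehyde group, which bears one hydrogen and a doubly bonded oxygen. In the step, C3-C2 breaks, and the aldehyde carbon C2 is attached to a new partner as C9-C2 forms. C3-C5 forms as well, and C5-C9 drops to a single bond. The product contains a new three-membered carbon ring made up of C3, C5 and C9: C9 now bears the methyl and aldehyde groups, C5 the amino and hydroxyl groups, and C3 its two hydrogens. One level throughout, B3LYP-D3(BJ)/def2-SVP, gas phase, geometries and harmonic frequencies included; in this class one molecule passes through the saddle point; each barrier is taken from the minimum at the reactant end of the path. Zero-point energy is what a molecule's vibrations keep at absolute zero; a barrier takes in its change from starting point to saddle point. -2.3 kcal/mol: that is the correction of this step, whose barrier is 68.0 kcal/mol in electronic energy and 65.7 kcal/mol with zero-point energy. 257 steps counted for the class: a median correction of -2.0 kcal/mol, four in five between -3.1 kcal/mol and -1.3 kcal/mol; this step's correction lies inside that range. For a further step of the class: its electronic barrier less 2.0 kcal/mol, margin 1.1 kcal/mol: enough in at least four of five counted steps. Tried on this step: 68.0 kcal/mol with 2.0 kcal/mol taken off comes to 66.0 kcal/mol; the calculation gives 65.7 kcal/mol: 0.3 kcal/mol off, inside the margin.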